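What barrier does the step `Fc1cccc(/[CH:3]=[CH:8]\[CH2:6][O:2][C:4]#[N:1])c1>>Fc1cccc([C@@H:3]([N:1]=[C:4]=[O:2])[CH:8]=[CH2:6])c1` have at each of five levels of theory, when one set of structures serves for all of them?

The bonds change in a ring of six atoms at the saddle point: N1, C4, O2, C6, C8 and C3, closed by the new bond N1-C3. The drawing of the reactant shows O2 joined to both C6 and C4, a triple bond N1-C4 at the end of the chain, and a double bond C8-C3, with C3 carrying the fluorine-bearing benzene ring. The drawing of the product shows N1 joined to C3, and C3 now carries the vinyl group made of C8 and C6. N1-C3 forms and O2-C6 breaks. C6-C8 rises to a double bond, C8-C3 drops to a single bond, C4-O2 rises to a double bond, and N1-C4 drops to a double bond. The step drawn here, read from left to right, is a [3,3]-sigmatropic rearrangement of an allylic cyanate or thiocyanate to an isocyanate or isothiocyanate.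

The saddle point and the minima on both sides were optimised at B3LYP-D3(BJ)/def2-SVP in gas phase, and each of the other four levels is a single point on those structures. Three questions stay open. How high is the saddle point above the reactant at each level? What reaction energy does each level give? How large is each shift against the geometry's own level?

Read every energy as electronic energy at B3LYP-D3(BJ)/def2-SVP in the gas phase unless the sentence names something else, and every barrier as measured from the reactant at its lowest located minimum. For the geometry's own level, the calculation gives a 14.7 kcal/mol barrier at B3LYP-D3(BJ)/def2-SVP in the gas phase, in electronic energy, above the reactant at its lowest located minimum. The first single point yields a 17.7 kcal/mol barrier at B3LYP/def2-SVP//B3LYP-D3(BJ)/def2-SVP in the gas phase, in electronic energy, above the reactant at its lowest located minimum. The second comes out with an 18.2 kcal/mol barrier at PBE0-D3(BJ)/def2-SVP//B3LYP-D3(BJ)/def2-SVP in the gas phase, in electronic energy, above the reactant at its lowest located minimum. The third brings a 23.0 kcal/mol barrier at M06-2X/6-31G(d)//B3LYP-D3(BJ)/def2-SVP in the gas phase, in electronic energy, above the reactant at its lowest located minimum. The fourth closes the series with a 21.4 kcal/mol barrier at M06-2X/6-311+G(d,p)//B3LYP-D3(BJ)/def2-SVP in the gas phase, in electronic energy, above the reactant at its lowest located minimum.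

Now the two ends of the step, `N#COC/C=C\c1cccc(F)c1` and `C=C[C@H](N=C=O)c1cccc(F)c1`. The geometry's own level assigns them a reaction energy of -27.9 kcal/mol at B3LYP-D3(BJ)/def2-SVP in the gas phase, in electronic energy, between the reactant and the product, each at its lowest located minimum. The first single point returns a reaction energy of -27.1 kcal/mol at B3LYP/def2-SVP//B3LYP-D3(BJ)/def2-SVP in the gas phase, in electronic energy, between the reactant and the product, each at its lowest located minimum. The second comes to a reaction energy of -30.1 kcal/mol at PBE0-D3(BJ)/def2-SVP//B3LYP-D3(BJ)/def2-SVP in the gas phase, in electronic energy, between the reactant and the product, each at its lowest located minimum. The third stands at a reaction energy of -22.5 kcal/mol at M06-2X/6-31G(d)//B3LYP-D3(BJ)/def2-SVP in the gas phase, in electronic energy, between the reactant and the product, each at its lowest located minimum. The fourth ends with a reaction energy of -24.1 kcal/mol at M06-2X/6-311+G(d,p)//B3LYP-D3(BJ)/def2-SVP in the gas phase, in electronic energy, between the reactant and the product, each at its lowest located minimum.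

Last come the shifts in the barrier, taken in the order used above. At B3LYP-D3(BJ)/def2-SVP, in electronic energy, the D3(BJ) dispersion term lowers the barrier, counted from the reactant at its lowest located minimum, by 3.0 kcal/mol. Next, set against B3LYP-D3(BJ)/def2-SVP, PBE0-D3(BJ)/def2-SVP//B3LYP-D3(BJ)/def2-SVP raises the barrier, counted from the reactant at its lowest located minimum, by 3.5 kcal/mol, both in electronic energy in the gas phase. Then, set against B3LYP-D3(BJ)/def2-SVP, M06-2X/6-31G(d)//B3LYP-D3(BJ)/def2-SVP raises the barrier, counted from the reactant at its lowest located minimum, by 8.3 kcal/mol, both in electronic energy in the gas phase. For the final single point, set against B3LYP-D3(BJ)/def2-SVP, M06-2X/6-311+G(d,p)//B3LYP-D3(BJ)/def2-SVP raises the barrier, counted from the reactant at its lowest located minimum, by 6.7 kcal/mol, both in electronic energy in the gas phase.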